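Student: How far apart are the two computed barriers of this step, and what do I allow for on a next step of its class?

Tutor: Begin with what sits at the reacting atoms in the reaction as drawn: `C[Si](C)(C)[N:5]=[N+:6]=[N-:3].N#C[C:7]#[CH:8]>>C[Si](C)(C)[n:5]1[n:6][n:3][cH:8][c:7]1C#N`. N5 carries a trimethylsilyl group, bound through silicon, while its neighbour N6 is bonded to nitrogen alone, to N5 and N3. C7 carries a cyano group, and C8 carries one hydrogen. The step drawn here, read from left to right, is a 1,3-dipolar cycloaddition of an azide to an alkyne.

Now take the two molecules in turn. The left one is trimethylsilyl azide, a chain of three nitrogens, N5, N6 and N3, with N3 at the free end. As drawn, N5-N6 and N6-N3 are double bonds, N6 has a formal positive charge and N3 a formal negative charge. The right one is cyanoacetylene, an unbranched chain of four heavy atoms: C8 stands at the end, triple-bonded to C7, and C7 is joined to the cyano carbon, whose own triple bond to nitrogen is drawn the same on both sides of the arrow.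

Two bonds form in this step. N5-C7 forms between the silyl-bearing nitrogen and the cyano-bearing carbon, and N3-C8 forms between the free end of the azide and the hydrogen-bearing carbon. At the saddle point the reacting atoms N5, N6, N3, C8 and C7 form a ring of five atoms. N5-N6, N6-N3 and C7-C8 each go down in bond order in the same step.

The product has a new five-membered triazole ring with no formal charges, in which N5 keeps the trimethylsilyl group, its neighbour C7 keeps the cyano group, and C8 keeps its hydrogen.

Electronic energies in the gas phase, barriers from the separated molecules; both levels on geometries from B3LYP-D3(BJ)/def2-SVP. At B3LYP/def2-SVP this step's barrier is 19.1 kcal/mol, at B3LYP-D3(BJ)/def2-SVP 12.2 kcal/mol: a move by -6.9 kcal/mol. Over 125 steps of the class, computed alike, that change has a median of -6.6 kcal/mol; its middle eight tenths run from -8.0 kcal/mol to -5.2 kcal/mol: this step lies inside that span. In eight of ten or more of these steps the class's median, added to the barrier at B3LYP/def2-SVP, gave the barrier at B3LYP-D3(BJ)/def2-SVP to within 1.4 kcal/mol: on a next step of the class computed alike allow for that much. Tried on this step: 12.5 kcal/mol expected, 12.2 kcal/mol found at B3LYP-D3(BJ)/def2-SVP: off by 0.3 kcal/mol, inside the allowance.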